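The reactant `[CH2:6]=[CH:3]/[C:1](=[CH:11]\[CH:7]=[CH:5]/[CH3:2])c1ccc(O)cc1` has a methyl group, C2, at one end of a conjugated chain. Towards its other end is C1, which bears a para-hydroxyphenyl ring and a vinyl group made of C3 and C6. C1 is doubly bonded to C11, C11 is singly bonded to C7, C7 is doubly bonded to C5, and C5 holds the methyl group. One hydrogen of that methyl group, H2, moves on both paths. On both, the H2-C2 bond breaks, C2-C5 rises to a double bond, C7-C11 rises to a double bond, and C5-C7 drops to a single bond. The paths part at the carbon that receives H2.

The one-five hydrogen shift to Z-alkene path is `C=C/[C:1](c1ccc(O)cc1)=[CH:11]\[CH:7]=[CH:5]/[CH3:2]>>C=C[C@H:1](c1ccc(O)cc1)/[CH:11]=[CH:7]\[CH:5]=[CH2:2]`. Here the H2-C1 bond forms and C11-C1 drops to a single bond. C1 then carries the former H2, the ring, the vinyl group and a diene chain.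

The one-seven hydrogen shift to EZ-alkenes path is `Oc1ccc(/[C:1]([CH:3]=[CH2:6])=[CH:11]/[CH:7]=[CH:5]\[CH3:2])cc1>>Oc1ccc([C:1](=[CH:3]/[CH3:6])/[CH:11]=[CH:7]\[CH:5]=[CH2:2])cc1`. Here the H2-C6 bond forms, C3-C6 drops to a single bond, C11-C1 drops to a single bond, and C1-C3 rises to a double bond. C6 becomes a new methyl group.

The forecaster reasoned that the shift to C1 would break up the conjugated array. The forecaster argued that C1 would become a saturated centre and that the aryl ring would fall out of conjugation with the remaining diene. The transition state of that path was expected to suffer from this breakup already. The shift to C6 was expected to involve the whole chain in one continuous cyclic array of electrons. The forecaster thought that the aryl group on C1 would still delocalize into the developing system. Some twist from a helical antarafacial geometry was expected, but the forecaster judged that the larger pericyclic ring would distribute the bonding changes more gently. The forecaster expected that the shift to C6 would have the lower barrier by a clear margin.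

Energies are given in electronic energy at ωB97M-V/def2-TZVP//B3LYP-D3(BJ)/def2-SVP in the gas phase, unless something else is named, and a barrier is counted from the reactant at its lowest located minimum. On the two barriers, the blind forecast that the one-seven hydrogen shift to EZ-alkenes path would have the lower barrier holds: the barrier in electronic energy above the reactant at its lowest located minimum at ωB97M-V/def2-TZVP//B3LYP-D3(BJ)/def2-SVP in the gas phase on the one-seven hydrogen shift to EZ-alkenes path, 27.8 kcal/mol, is lower than that on the one-five hydrogen shift to Z-alkene path, 42.4 kcal/mol. The blind forecast of 8.0 kcal/mol for the gap by which the one-seven hydrogen shift to EZ-alkenes path would lie below the other, both barriers taken in electronic energy above the reactant at its lowest located minimum at ωB97M-V/def2-TZVP//B3LYP-D3(BJ)/def2-SVP in the gas phase, came out 6.6 kcal/mol too small.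

Set side by side, the barrier in electronic energy above the reactant at its lowest located minimum at ωB97M-V/def2-TZVP//B3LYP-D3(BJ)/def2-SVP in the gas phase of the one-five hydrogen shift to Z-alkene path lies 14.6 kcal/mol above that of the one-seven hydrogen shift to EZ-alkenes path. The one-seven hydrogen shift to EZ-alkenes path is favoured over the one-five hydrogen shift to Z-alkene path, of the paths computed. For comparison, the barrier in electronic energy above the reactant at its lowest located minimum at B3LYP-D3(BJ)/def2-SVP in the gas phase on the one-five hydrogen shift to Z-alkene path, 40.8 kcal/mol, is higher than that on the one-seven hydrogen shift to EZ-alkenes path, 21.8 kcal/mol. Turning to the products, the reaction energy in electronic energy between the separate, relaxed molecules of the two sides at ωB97M-V/def2-TZVP//B3LYP-D3(BJ)/def2-SVP in the gas phase on the one-five hydrogen shift to Z-alkene path, 7.2 kcal/mol, is higher than that on the one-seven hydrogen shift to EZ-alkenes path, 1.0 kcal/mol.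

The saddle points remain. For the shift to C1, the calculation has lengths of 1.45 Å for H2-C1 and 1.45 Å for H2-C2 at the transition state of the one-five hydrogen shift to Z-alkene path. By bond order is meant the Wiberg bond order in the IAO basis, at B3LYP-D3(BJ)/def2-SVP. H2-C2 has covered 53% of the way to its product bond order at the transition state of the one-five hydrogen shift to Z-alkene path, and H2-C1 has covered 48% of the way to its product bond order.

The optimised structure of the other shift has lengths of 1.37 Å for H2-C6 and 1.37 Å for H2-C2 at the transition state of the one-seven hydrogen shift to EZ-alkenes path. H2-C2 has covered 52% of the way to its product bond order, and H2-C6 has covered 49% of the way to its product bond order. H2-C2 and H2-C6 are about equally far along at the transition state of the one-seven hydrogen shift to EZ-alkenes path.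

Both saddle points can now be placed on their paths: the transition state is central in both paths. For the bond that breaks on both paths, the share of its change in bond order that H2-C2 has made at the transition state of the one-seven hydrogen shift to EZ-alkenes path, 52%, and that at the transition state of the one-five hydrogen shift to Z-alkene path, 53%, are about the same. In distance, H2-C2 at the transition state of the one-five hydrogen shift to Z-alkene path, 1.45 Å, is longer than that bond at the transition state of the one-seven hydrogen shift to EZ-alkenes path, 1.37 Å.

Does the H2-C2 distance at the transition state go along with the barrier here?

In this pair the lower barrier in electronic energy above the reactant at its lowest located minimum at ωB97M-V/def2-TZVP//B3LYP-D3(BJ)/def2-SVP in the gas phase goes with the shorter H2-C2 distance at the transition state.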